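Let us begin with the ring of six atoms in which the bonds change, and write the step on the board: `C1CC(/[CH:5]=[CH:2]/[CH2:3][S:7][C:1]#[N:8])C1>>C1CC([C@@H:5]([N:8]=[C:1]=[S:7])[CH:2]=[CH2:3])C1`. We walk round the left-hand structure: C5, C2, C3, S7, C1, N8, and then across the gap from N8 back to C5. C5 and C2 share a double bond, C3 is a methylene end bonded to sulfur, and S7 holds the cyano group, whose carbon is C1 and whose nitrogen is N8. C5 also carries the four-membered carbon ring, which stays outside our six atoms.

Now the changes. The new bond N8-C5 forms, and S7-C3 breaks. C2-C5 drops to a single bond, C3-C2 rises to a double bond, and C1-S7 rises to a double bond. N8-C1, triple on the left, stands double on the right. The step drawn here, read from left to right, is a [3,3]-sigmatropic rearrangement of an allylic cyanate or thiocyanate to an isocyanate or isothiocyanate.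

That leaves three questions on the board. How high is the saddle point between these two structures? From where do we count that height? What happens to the number when we keep the geometries and change the method behind the energy?

We fix our convention here: the level here is ωB97M-V/def2-TZVP//B3LYP-D3(BJ)/def2-SVP in the gas phase and the kind of energy electronic energy, save where another is named; a barrier is measured from the reactant at its lowest located minimum. Our step then has a barrier in electronic energy above the reactant at its lowest located minimum at ωB97M-V/def2-TZVP//B3LYP-D3(BJ)/def2-SVP in the gas phase that comes to 24.5 kcal/mol.

The left side holds one molecule, `N#CSC/C=C/C1CCC1`, so there are no separated partners to count from. The path itself begins in a minimum of its own, and we can start the count there. From that minimum the same saddle point gives a barrier in electronic energy above the minimum at the reactant end of the path at ωB97M-V/def2-TZVP//B3LYP-D3(BJ)/def2-SVP in the gas phase that comes to 24.6 kcal/mol.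

Now we keep the structures on the board and change the level. The barrier in electronic energy above the reactant at its lowest located minimum in the gas phase, always with the saddle point and the minima on both sides as optimised at B3LYP-D3(BJ)/def2-SVP, comes to 16.3 kcal/mol at B3LYP-D3(BJ)/def2-SVP, 23.0 kcal/mol at M06-2X/6-31G(d), 20.8 kcal/mol at PBE0-D3(BJ)/def2-TZVP and 24.5 kcal/mol at ωB97M-V/def2-TZVP. Next come the shifts, each against the level of the geometries themselves. With B3LYP-D3(BJ)/def2-SVP as the reference, M06-2X/6-31G(d)//B3LYP-D3(BJ)/def2-SVP gives a barrier, counted from the reactant at its lowest located minimum, that is 6.7 kcal/mol higher, in electronic energy in the gas phase. Beside that, with B3LYP-D3(BJ)/def2-SVP as the reference, PBE0-D3(BJ)/def2-TZVP//B3LYP-D3(BJ)/def2-SVP gives a barrier, counted from the reactant at its lowest located minimum, that is 4.5 kcal/mol higher, in electronic energy in the gas phase.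

Last, where does the step lead? The step has a reaction energy in electronic energy between the minima at the two ends of the path at ωB97M-V/def2-TZVP//B3LYP-D3(BJ)/def2-SVP in the gas phase that comes to -3.7 kcal/mol. The calculation finds a reaction energy in electronic energy between the minima at the two ends of the path at B3LYP-D3(BJ)/def2-SVP in the gas phase that comes to -10.4 kcal/mol.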